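The trimethylsilyl member: `C[Si](C)(C)[C:9](=[CH2:3])/[CH:10]=[CH:1]\[CH:8]=[CH:7]/[CH3:11]>>C[Si](C)(C)/[C:9]([CH3:3])=[CH:10]/[CH:1]=[CH:8]\[CH:7]=[CH2:11]`. The trifluoromethyl member: `FC(F)(F)[C:9](=[CH2:3])/[CH:10]=[CH:1]\[CH:8]=[CH:7]/[CH3:11]>>FC(F)(F)/[C:9]([CH3:3])=[CH:10]/[CH:1]=[CH:8]\[CH:7]=[CH2:11]`. The pair shown is made of two reactions of a single class: from left to right as drawn, a [1,7]-sigmatropic hydrogen shift each time.

Both reactions share one carbon chain, running C3, C9, C10, C1, C8, C7, C11, and the same changes along it. On the left-hand side of each stands a chain with a methylene end at C3 and a methyl end at C11, which carries H11. On the right-hand side stands an isomer with a methyl end at C3, which carries the former H11, and a methylene end at C11. The right-hand side has the new bond H11-C3, and H11-C11 is gone. C10-C9, C8-C1 and C11-C7 are double bonds on the right-hand side, where C9-C3, C1-C10 and C7-C8, double on the left-hand side, are single. The one group that is changed stands on C9: a trimethylsilyl group in the trimethylsilyl member, a trifluoromethyl group in the trifluoromethyl member. On both sides it is attached directly to C9, an atom whose bonds change, and sits next to C3, the carbon of the new bond to H11, with four carbon atoms between C9 and C11.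

Reactants and products keep the structures optimised at B3LYP-D3(BJ)/def2-SVP, where their harmonic frequencies are computed as well; the level B3LYP-D3(BJ)/def2-SVP and the gas phase are common to the four reaction energies; for both members the reaction energy is taken between the reactant and the product, each at its lowest located minimum, right-hand side less left-hand side; lower means further towards the negative; at 1.0 kcal/mol or less apart, two reaction energies are too close to call; the conditions behind a free energy are an ideal gas at 1 atm for each molecule, and 298.15 K. The trimethylsilyl member has a reaction energy of -3.1 kcal/mol in electronic energy, the trifluoromethyl member one of -5.8 kcal/mol, so that the trifluoromethyl member lies 2.7 kcal/mol lower. The trimethylsilyl member's reaction energy in free energy amounts to -3.0 kcal/mol, the trifluoromethyl member's to -6.1 kcal/mol: the trifluoromethyl member is lower in reaction energy by 3.1 kcal/mol. Subtracting the trimethylsilyl member's reaction energy from the trifluoromethyl member's gives the energy of a formal exchange: the trifluoromethyl member's reaction forwards, the trimethylsilyl member's backwards. From electronic energy to free energy, +0.1 kcal/mol is the shift of the trimethylsilyl member's reaction energy and -0.3 kcal/mol that of the trifluoromethyl member's; with its sign, the difference is -2.7 kcal/mol before and -3.1 kcal/mol after the change, 0.4 kcal/mol apart. From 63 reactions of this class 140 pairs were formed and counted: a pair's difference changes by a median of 0.5 kcal/mol, against 0.3 kcal/mol for a reaction energy alone, both as sizes; in eight pairs out of ten the change is 0.8 kcal/mol or less; ranking is possible in electronic energy for 90 pairs: in free energy the ranking comes out the same in 80, opposite in none, too close to call in 10; that count includes this pair. For a pair of the class that was not counted, take the difference in free energy to be its value in electronic energy: within 0.8 kcal/mol of that value eight times out of ten; in 80 of the 90 ranked pairs the lower member stays the same; for a single reaction energy the median shift, 0.3 kcal/mol, is not above the 0.5 kcal/mol by which a difference changes; the accuracy of the harmonic treatment is not what these counts test. This pair's own difference changes by 0.4 kcal/mol between the two settings, within the rule's 0.8 kcal/mol; the trifluoromethyl member stays the lower member, in electronic energy and in free energy.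

How often such an estimate holds was counted on some computed cases of the class; for further cases it may hold less often.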